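What could the forecaster see, and what was hidden from it? It saw two drawn molecules, the list of bonds that change, and the method to be used. It saw no energy, no length and no bond order. The reaction as drawn is `CC[C:9]#[N+:7][N-:8]C.C[C:2]#[CH:3]>>CC[c:9]1[n:7][n:8](C)[cH:3][c:2]1C`. To keep the names straight, partner A is `CC[C:9]#[N+:7][N-:8]C`, which bears N7, N8 and C9, and partner B is `[CH:3]#[C:2]C`, which bears C2 and C3. In partner A the three labelled atoms stand in a row, C9 joined to N7 and N7 joined to N8, with an ethyl group on C9 and a methyl group on N8. In partner B the triple bond joins C2, which bears a methyl group, to C3, which bears a hydrogen. Two bonds form, C9-C2 and N8-C3, so a ring closes, and the product `CCc1nn(C)cc1C` holds a ring of five atoms.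

From that alone the forecaster reasoned toward a barrier. It thought that partner A is a very reactive molecule of its kind, and it expected the electronic part of the barrier to be modest. It reasoned that the pairing of C9 with the methyl-bearing C2 would cost something extra. It expected a further charge in free energy for bringing two separate molecules into one. On the geometry, the forecaster argued that a reactive partner and a strongly exergonic step should leave both new bonds long at the saddle point. It guessed that C9-C2 would be the shorter of the two and that N8-C3 would be the longer. For the same reasons the forecaster concluded that the transition state would be early.

What has to be known first? The geometry, which everything else rests on. At the saddle point the reacting atoms form a ring of five atoms. How long is the carbon-carbon contact there? The optimised structure has C9-C2 measuring 2.37 Å at the transition state. The forecast of 2.25 Å for C9-C2 was 0.12 Å too short, which counts as a hit. And the contact between nitrogen and carbon? The same structure shows N8-C3 measuring 2.39 Å. On this second distance, the forecast of 2.40 Å for N8-C3 was 0.01 Å too long, which counts as a hit. For scale, the finished ring has C9-C2 measuring 1.43 Å at the product end of the path and N8-C3 measuring 1.36 Å.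

A length says where the atoms are; how much bonding is there needs another quantity, and that quantity needs a definition: charges are IAO charges and bond orders are Wiberg bond orders in the IAO basis, at B3LYP-D3(BJ)/def2-SVP. By that definition the saddle point carries a C9-C2 bond order of 0.21 at the transition state and an N8-C3 bond order of 0.20. The triple bond of partner B is the next to ask about, and it shows a C2-C3 bond order of 2.64. Set against the whole change, the two forming bonds have made 16% of their change in bond order on average. As to the place of the saddle point on the path, the blind forecast that the transition state would be early holds: the saddle point is early.

Does charge pass between the two molecules? In the calculation, partner A has given up 0.06 e of charge at the transition state.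

Now the height, and before it the convention: what follows is free energy (harmonic, 1 M) at ωB97M-V/def2-TZVP on geometries from B3LYP-D3(BJ)/def2-SVP in the gas phase wherever nothing else is named, with each barrier counted from the separated molecules. What does the step release? Between the two ends lies a -94.1 kcal/mol reaction energy in free energy (harmonic, 1 M) between the separate, relaxed molecules of the two sides at ωB97M-V/def2-TZVP//B3LYP-D3(BJ)/def2-SVP in the gas phase. How is the electronic climb made up? Bending and binding are counted apart: the 9.9 kcal/mol of electronic energy to distort partner A, the 6.0 kcal/mol of electronic energy to distort partner B and the electronic interaction energy of -9.7 kcal/mol between them add up to the barrier of 6.2 kcal/mol in electronic energy above the separated molecules at B3LYP-D3(BJ)/def2-SVP in the gas phase. How high, then, is the saddle point in free energy? Computed, the climb comes out as a barrier of 19.5 kcal/mol in free energy (harmonic, 1 M) above the separated molecules at ωB97M-V/def2-TZVP//B3LYP-D3(BJ)/def2-SVP in the gas phase. The blind forecast of 24.0 kcal/mol for the barrier in free energy (harmonic, 1 M) above the separated molecules at ωB97M-V/def2-TZVP//B3LYP-D3(BJ)/def2-SVP in the gas phase was 4.5 kcal/mol too high.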